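I start from the drawing: `C[C:1](=[CH2:5])[CH2:9][C:6](C)(C)[CH:8](C)N>>C[C:1]([CH3:5])=[CH2:9].C[C:8](N)=[C:6](C)C`.

At first sight the forecaster thought this would be a retro-ene fragmentation. I check the connections before going on. C1 carries a methyl group and a double bond to C5. C1 is also joined to C9, a methylene carbon. C9 is bonded to C6, and C6 bears two methyl groups. C6 is bonded to C8, which bears a methyl group, an amino group and H8. I commit to the changes. C5-H8 forms. C8-H8 breaks. C6-C9 breaks. C1-C9 rises to a double bond. C8-C6 rises to a double bond. C5-C1 drops to a single bond. The reacting atoms C5, C1, C9, C6, C8 and H8 form a ring of six atoms at the transition state.

Back to the forecaster, step by step. The forecaster pictured one concerted cyclic event with no intermediate. It reasoned that a plain hydrocarbon would face a high barrier here. The forecaster argued that the substitution at C6 and C8 would weaken C6-C9. It reasoned that the amino group on C8 would weaken C8-H8. It expected the new tetrasubstituted double bond between C6 and C8 to be well stabilized. The forecaster concluded that these effects would bring the barrier well below the hydrocarbon case. The forecaster expected a synchronous transition state sitting roughly midway. It judged the position central. The forecaster expected C5-H8 to be the longer of the two partial bonds to H8. It reasoned that the carbon-carbon cleavage would trail the hydrogen movement. It thought the amino group would keep H8 near C8 slightly longer.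

Now I leave the forecast and take up the calculation. How high is the step? I fix the convention before any energy: unless something else is named, an energy here is an electronic energy at M06-2X/def2-TZVP on geometries from B3LYP-D3(BJ)/def2-SVP in the gas phase, and a barrier is counted from the minimum at the reactant end of the path. The calculation gives a barrier in electronic energy above the minimum at the reactant end of the path at M06-2X/def2-TZVP//B3LYP-D3(BJ)/def2-SVP in the gas phase that comes to 58.5 kcal/mol. The blind forecast of 40.0 kcal/mol for the barrier in electronic energy above the minimum at the reactant end of the path at M06-2X/def2-TZVP//B3LYP-D3(BJ)/def2-SVP in the gas phase lies 18.5 kcal/mol under the calculated value. For the overall step I note a reaction energy of 12.0 kcal/mol in electronic energy between the minima at the two ends of the path at M06-2X/def2-TZVP//B3LYP-D3(BJ)/def2-SVP in the gas phase.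

Where is H8 at the saddle point? I start with the bond that gives it up. The optimised structures have C8-H8 measuring 1.10 Å at the reactant end of the path and C8-H8 measuring 1.42 Å at the transition state. The forecast of 1.32 Å for C8-H8 is 0.10 Å shorter than the calculated value and counts as a hit.

I go on to the bond that receives H8. The saddle point has C5-H8 measuring 1.34 Å. The forecast of 1.45 Å for C5-H8 is 0.11 Å longer than the calculated value. Then comes C5-H8 measuring 1.10 Å at the product end of the path. Side by side, C8-H8 at the transition state, 1.42 Å, is longer than C5-H8, 1.34 Å. The blind forecast that C5-H8 would be the longer of the two does not hold.

The carbon-carbon cleavage is my next question. In the computed path I find C6-C9 measuring 1.56 Å at the reactant end of the path and C6-C9 measuring 2.13 Å at the transition state.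

Lengths are done. I switch measure now: by bond order is meant the Wiberg bond order in the IAO basis, by charge the IAO charge, at B3LYP-D3(BJ)/def2-SVP. The saddle point carries a bond order of 0.50 for C5-H8 at the transition state, a bond order of 0.41 for C8-H8 and a bond order of 0.45 for C6-C9. Of the two breaking bonds, the bond order of C8-H8 at the transition state, 0.41, and that of C6-C9, 0.45, are about the same. In the carbon frame I read a bond order of 1.29 for C8-C6 at the transition state, a bond order of 1.45 for C1-C9 and a bond order of 1.33 for C5-C1.

Where do the charges sit? I take each atom at both places. For the migrating hydrogen I set down 0.12 e on H8 at the reactant end of the path and 0.14 e on H8 at the transition state. For the receiving carbon I set down -0.32 e on C5 at the reactant end of the path and -0.35 e on C5 at the transition state. For the methylene carbon I set down -0.25 e on C9 at the reactant end of the path and -0.29 e on C9 at the transition state.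

One question remains. How far has each bond come? C5-H8 has covered 52% of the way to its product bond order. C8-H8 has covered 56% of the way to its product bond order. C6-C9 has covered 53% of the way to its product bond order. I put the hydrogen pair next to each other: C8-H8 and C5-H8 are about equally far along at the transition state. Across the set, on average the three forming and breaking bonds stand at 54% of their change in bond order at the transition state. The calculation also assigns a synchronicity of 0.98 at the transition state. As for the profile, the path runs in one stage. The blind forecast that the transition state would be central holds: the transition state is central.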